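`O=[CH:3][NH:5][C:1](=[O:9])[CH3:8]`

I start with the ring in which the bonds change. At the saddle point the reacting atoms form a ring of six atoms. I name them by walking round: C3, H8, C8, O9, C1, N5, and back to C3.

The whole step is `O=[CH:3][NH:5][C:1](=[O:9])[CH3:8]>>[H]/[N:5]=[C:1]1\[O:9][CH2:8]1.O=[CH2:3]`. The reactant is `O=[CH:3][NH:5][C:1](=[O:9])[CH3:8]`. I read its connections. N5 sits between two carbonyl carbons, C3 and C1. C3 is the formyl carbon. C1 carries O9 and the methyl carbon C8. H8 is one of the hydrogens on C8.

Now the changes, one at a time. C8-H8 breaks. C3-H8 forms. That moves the hydrogen from the methyl carbon to the formyl carbon. N5-C3 breaks. With that the formyl unit leaves, and it carries H8 away as `O=[CH2:3]`. I commit to that fragment and turn to what remains.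

What remains holds N5, C1, O9 and C8. C8-O9 forms. C8 is already joined to C1, and C1 to O9, so a ring of three atoms closes in the product. C1-O9 drops to a single bond. C1-N5 rises to a double bond. The second product is `[H]/[N:5]=[C:1]1\[O:9][CH2:8]1`.

So there are two bonds formed, two broken, and two that change order, in the same step.

The geometries come from B3LYP-D3(BJ)/def2-SVP: the saddle point and the minima on both sides of it. Every other level is a single point on those geometries.

My questions are these. How high is the barrier at the geometry's own level? What does each other level give for the same climb? How much does the number move between them? And what does the dispersion term do to it?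

I need a convention for energies now: unless something else is named, an energy here is an electronic energy at B3LYP-D3(BJ)/def2-SVP in the gas phase, and a barrier is counted from the minimum at the reactant end of the path.

The barriers come next, functional by functional. The calculation gives that on the geometries optimised at B3LYP-D3(BJ)/def2-SVP, the saddle point's and those of the minima on both sides, the barrier in electronic energy above the minimum at the reactant end of the path in the gas phase comes to 105.9 kcal/mol at B3LYP/def2-SVP, 113.8 kcal/mol at M06-2X/def2-TZVP, 111.2 kcal/mol at ωB97M-V/def2-TZVP and 105.6 kcal/mol at B3LYP-D3(BJ)/def2-SVP.

Now the reaction energies, in the same order. At the geometry's own level the calculation gives a reaction energy of 79.3 kcal/mol in electronic energy between the minima at the two ends of the path at B3LYP-D3(BJ)/def2-SVP in the gas phase. Next comes a reaction energy of 78.4 kcal/mol in electronic energy between the minima at the two ends of the path at B3LYP/def2-SVP//B3LYP-D3(BJ)/def2-SVP in the gas phase. Then the calculation gives a reaction energy of 73.4 kcal/mol in electronic energy between the minima at the two ends of the path at M06-2X/def2-TZVP//B3LYP-D3(BJ)/def2-SVP in the gas phase. The remaining level yields a reaction energy of 74.4 kcal/mol in electronic energy between the minima at the two ends of the path at ωB97M-V/def2-TZVP//B3LYP-D3(BJ)/def2-SVP in the gas phase.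

Now the shifts of the barrier against the geometry's own level. On the dispersion term, the calculation finds that at B3LYP-D3(BJ)/def2-SVP, in electronic energy, the D3(BJ) dispersion term moves the barrier, counted from the minimum at the reactant end of the path, by 0.3 kcal/mol, which counts as about the same. For the next functional, going from B3LYP-D3(BJ)/def2-SVP to M06-2X/def2-TZVP//B3LYP-D3(BJ)/def2-SVP, in electronic energy in the gas phase, raises the barrier, counted from the minimum at the reactant end of the path, by 8.3 kcal/mol. For the remaining one, going from B3LYP-D3(BJ)/def2-SVP to ωB97M-V/def2-TZVP//B3LYP-D3(BJ)/def2-SVP, in electronic energy in the gas phase, raises the barrier, counted from the minimum at the reactant end of the path, by 5.7 kcal/mol.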